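`CC[C:2](C)=[C:5]=O.CCC(C)=[C:3]=[O:1]`

Two new bonds have to form, C2-C3 and C5-O1, and in the same step C2-C5 drops to a single bond and C3-O1 drops to a single bond. Both partners are the same compound, ethyl methyl ketene, labelled in one copy as `CC[C:2](C)=[C:5]=O` and in the other as `CCC(C)=[C:3]=[O:1]`. Each copy is a chain of three atoms linked by two cumulated double bonds: a disubstituted carbon, a central carbon and a terminal oxygen. In the copy that supplies C2, this disubstituted carbon carries a methyl group and an ethyl group, and its neighbour C5 is the central carbon, whose terminal oxygen bears no label. In the copy that supplies C3, that atom is the central carbon and O1 is its terminal oxygen, while the disubstituted carbon bears no label and carries its own methyl and ethyl groups. One copy therefore reacts across its carbon-carbon double bond, the other across its carbon-oxygen double bond.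

The product is `CC/C(C)=[C:3]1\[C@@:2](C)(CC)[C:5](=O)[O:1]1`. It contains one four-membered ring, made of three carbons and one oxygen, and it is a cyclic ester. Around this ring the atoms run C3, C2, C5, O1, and O1 is bonded back to C3. C5 carries the unlabelled oxygen as a carbonyl group outside the ring, and its bond to O1 completes the ester. C2 is now a quaternary carbon: its methyl and ethyl groups remain on it, and its other two neighbours are C3 and C5. These four different substituents make C2 a stereocentre, drawn with one configuration. C3 keeps a double bond outside the ring, and the carbon at the other end of that bond holds the second methyl group and the second ethyl group. Every atom of the two partners ends up in the product, and all four alkyl groups come through unchanged.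

For this reaction's class there is a card, counted over 37 reactions that we computed ourselves; as drawn, each is a [2+2] cycloaddition of two ketenes to a 4-alkylidene beta-lactone (the diketene type), and each has a path that joins its two ends; all of them pair two disubstituted ketenes. At ωB97M-V/def2-TZVP//B3LYP-D3(BJ)/def2-SVP in the gas phase, all energies are electronic; a barrier counts from the separated molecules. The card's barriers have a median of 16.9 kcal/mol; eight of ten lie between 12.7 kcal/mol and 23.3 kcal/mol. Tried on its own members, each left out in turn, the median of the others misses the calculated barrier by 3.6 kcal/mol on the mean; 38% of these estimates lie within two kcal/mol. For this reaction the estimate, the median of the other members, is 16.8 kcal/mol. The barrier from the calculation itself is 22.4 kcal/mol. Among the card's barriers this one lies inside the span that holds eight of ten. The estimate came out 5.6 kcal/mol too low, a miss larger than the card's mean error of 3.6 kcal/mol. At the saddle point, for C2-C3 the card's middle eight tenths run from 1.76 Å to 2.11 Å, the card's estimate is 1.99 Å, the calculated length 1.87 Å; for C5-O1 the card's middle eight tenths run from 2.18 Å to 2.48 Å, the card's estimate is 2.36 Å, the calculated length 2.35 Å. As judged by how far its bonds have changed, the saddle point is early.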